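Let's start at the drawing, with what sits at the atoms that react: `CC(C)(C)[N:6]=[N+:9]=[N-:2].C/[CH:5]=[CH:8]/C=O>>CC(C)(C)[N:6]1[N:9]=[N:2][C@H:8](C=O)[C@H:5]1C`. As drawn, from left to right, this step is a 1,3-dipolar cycloaddition of an azide to an alkene.

What do you see on the left? The azide carries a tert-butyl group on N6. Its chain runs N6, N9, N2, with a double bond drawn from N9 to each neighbour, a formal plus on N9 and a formal minus on N2. The partner, crotonaldehyde, has a carbon-carbon double bond between C5 and C8. C5 bears a methyl group, C8 bears the formyl group, and those two groups are drawn trans across the double bond.

What stands on the right? One molecule, with a ring of five atoms: N6, N9, N2, C8, C5. Which bonds are new? N6-C5 forms, joining the chain end with the tert-butyl group to the carbon with the methyl group. N2-C8 forms, joining the other chain end to the carbon with the formyl group. Which bonds are gone? None breaks, and no atom leaves. C5-C8 drops to a single bond, and N6-N9 drops to a single bond. The ring's one double bond is drawn between N9 and N2, and the product carries no formal charges. C5 and C8 are each drawn as stereocentres, with one hydrogen apiece.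

Both levels are run on one set of geometries, from B3LYP-D3(BJ)/def2-SVP; all energies are electronic energies in the gas phase; a reaction energy is the difference between the separate, relaxed molecules of the two sides. For this step the calculation gives a reaction energy of -21.2 kcal/mol at M06-2X/def2-TZVP and of -24.8 kcal/mol at ωB97M-V/def2-TZVP; that is a shift of -3.6 kcal/mol. Over 636 counted steps of this class, shifts run from -4.0 kcal/mol to -2.8 kcal/mol in eight cases of ten, with a median of -3.4 kcal/mol; this step, one of those counted, lies inside that span. Given a further step of the class, the class's rule gives that step's reaction energy at ωB97M-V/def2-TZVP as the one at M06-2X/def2-TZVP less 3.4 kcal/mol, allowing 0.6 kcal/mol (how far that span reaches from its median); that margin is on the change of level alone. Applied to this step, the rule turns -21.2 kcal/mol into -24.6 kcal/mol (less 3.4 kcal/mol); at ωB97M-V/def2-TZVP the calculation gives -24.8 kcal/mol, 0.2 kcal/mol away, inside the margin.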